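`Cl[C:5]1=[CH:4][CH2:13][CH2:1][CH:9]=[CH:10]1.CN1C(=O)[CH:7]=[CH:2]C1=O`

Start with the bonds at stake: H13-C7 forms, H1-C2 forms, H13-C13 breaks and C1-H1 breaks. You read all four off this reaction as drawn: `Cl[C:5]1=[CH:4][CH2:13][CH2:1][CH:9]=[CH:10]1.CN1C(=O)[CH:7]=[CH:2]C1=O>>Cl[c:5]1[cH:4][cH:13][cH:1][cH:9][cH:10]1.CN1C(=O)[CH2:7][CH2:2]C1=O`. As drawn, from left to right, this step is a transfer of two hydrogens from a dihydroarene to an alkene, drawn as one step.

What are you looking at on the left? The dihydroarene is `Cl[C:5]1=[CH:4][CH2:13][CH2:1][CH:9]=[CH:10]1`, a six-membered carbon ring with a chlorine on C5. Its two drawn double bonds are C5-C4 and C9-C10, and the single bond C10-C5 joins them. C13 and C1 are the two saturated ring carbons, and they are bonded to each other. Each carries two hydrogens, and one of each pair is named here after its carbon: H13 on C13, H1 on C1. C4, C9 and C10 each carry one hydrogen.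

And the alkene? It is `CN1C(=O)[CH:7]=[CH:2]C1=O`, a five-membered ring of four carbons and one nitrogen, with a methyl group on the nitrogen. C7 and C2 are the two carbons of its double bond. Each bears one hydrogen and is bonded to a carbonyl carbon.

Which hydrogen ends up where? H13 belongs to C13 on the left and to C7 on the right: H13-C13 breaks and H13-C7 forms. H1 belongs to C1 on the left and to C2 on the right: C1-H1 breaks and H1-C2 forms. In the alkene, C7-C2 drops to a single bond. In the dihydroarene, C13-C1 gains double-bond character, and so do C13-C4, C1-C9 and C10-C5.

What is new on the right? The six ring carbons now make up chlorobenzene, `Cl[c:5]1[cH:4][cH:13][cH:1][cH:9][cH:10]1`, with one hydrogen on each carbon except C5, which keeps the chlorine. In `CN1C(=O)[CH2:7][CH2:2]C1=O`, C7 and C2 are saturated, each bearing two hydrogens.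

Both barriers count from the separated molecules, at B3LYP-D3(BJ)/def2-SVP in the gas phase, with geometries and harmonic frequencies of that level; in this class two molecules meet at the saddle point. Zero-point energy is what a molecule's vibrations keep at absolute zero; a barrier takes in its change from starting point to saddle point. This reaction's barrier: 14.5 kcal/mol in electronic energy, 11.0 kcal/mol with zero-point energy; the correction is -3.5 kcal/mol. Over 33 counted reactions of the class: a median of -3.2 kcal/mol, -3.5 kcal/mol to -2.4 kcal/mol for four in five. What to try on a further reaction of the class: take off 3.2 kcal/mol, allow a margin of 0.8 kcal/mol; at least four cases in five stayed inside that. Here: 14.5 kcal/mol less 3.2 kcal/mol leaves 11.3 kcal/mol, against 11.0 kcal/mol computed: 0.3 kcal/mol apart, inside the margin.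

How often such an estimate holds was counted on some computed cases of the class; for further cases it may hold less often.

This step's electronic barrier is better taken from ωB97M-V/def2-TZVP, which on the same geometries gives 26.6 kcal/mol.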